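How does this sultine give up sulfur dioxide, and how high is the barrier for that step?

Start with the ring of atoms in which the bonds change, the ring of the sultine in this reaction: `O=[S@:7]1[CH2:1][CH:4]=[CH:2][C@H:6](c2ccc(F)cc2)[O:9]1>>O=[S:7]=[O:9].Fc1ccc(/[CH:6]=[CH:2]/[CH:4]=[CH2:1])cc1`. As drawn, from left to right, this step is a retro-hetero-Diels-Alder loss of sulfur dioxide from a sultine to a diene. The sultine is a six-membered ring made of S7, C1, C4, C2, C6 and O9. S7 is a stereocentre: it carries a doubly bonded oxygen outside the ring and is joined to the methylene carbon C1 and to the ring oxygen O9. C1 is joined to C4, C4 is double-bonded to C2, and C2 is joined to C6. C6, the second stereocentre, carries one hydrogen and the para-fluorophenyl group, and it is joined to O9.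

Two bonds break: C1-S7 and C6-O9. O9-S7 rises to a double bond, and S7 now bears two doubly bonded oxygens in free sulfur dioxide. In the diene, C1-C4 and C2-C6 each rise to a double bond, while C4-C2 drops to a single bond. C1 is now a methylene end, and C2-C6 is drawn trans. At the saddle point the reacting atoms form a ring of six atoms, exo in shape.

In this class one molecule passes through the saddle point; level, geometries and harmonic frequencies: B3LYP-D3(BJ)/def2-SVP; an ideal gas, 298.15 K, 1 atm; barriers count from the reactant at its lowest located minimum. A free energy of activation holds more than the electronic barrier: the changes in zero-point energy and thermal enthalpy, and the entropy change times minus the temperature. In electronic energy the barrier is 15.2 kcal/mol, in free energy 13.8 kcal/mol: this step's correction comes to -1.4 kcal/mol. A lone molecule gives up neither its translation nor much of its rotation on the way up, so the entropy term stays small: -0.1 kcal/mol. Among 324 steps of this class the correction runs from -2.3 kcal/mol to -1.2 kcal/mol in four cases of five, with -1.9 kcal/mol as its median; the step told here lies inside that range. The rule to carry over: electronic barrier less 1.9 kcal/mol gives the barrier in free energy, within 0.7 kcal/mol for at least four in five counted steps. Here: 15.2 kcal/mol less 1.9 kcal/mol leaves 13.3 kcal/mol, against 13.8 kcal/mol computed: 0.5 kcal/mol apart, inside the margin.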